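`C[Se@:6]([C@@H:3](C#N)[CH3:5])=[O:7]>>N#C[CH:3]=[CH2:5].C[Se:6][OH:7]`

`CCC[C@@H:3]([CH3:5])[Se@@:6](C)=[O:7]>>CCC[CH:3]=[CH2:5].C[Se:6][OH:7]`

The two reactions drawn here belong to one class: read from left to right, each is a selenoxide syn elimination.

The single change lies on C3, the carbon bonded to Se6: the 1-cyanoethyl member carries a cyano group there, the 2-pentyl member a propyl chain. In each reactant, Se6 bears a methyl group, the oxygen O7 and the alkyl group attached through C3. Besides the varied group, C3 carries the methyl carbon C5, and H5 is one of the hydrogens on C5. In both reactions the H5-O7 bond forms, while the H5-C5 and C3-Se6 bonds break. C5-C3 rises to a double bond, and Se6-O7 drops to a single bond. The varied group therefore sits directly on a reacting atom. Each member gives an alkene spanning C3 and C5, with its cyano group or propyl chain on C3. The second product is the same for both: Se6 keeps its methyl group and stays bonded to O7, which now bears the former H5.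

The energies at both levels rest on the geometries optimised at B3LYP-D3(BJ)/def2-SVP; a barrier means, for both members, the height above the reactant at its lowest located minimum; the kind of energy and the medium stay the same throughout: electronic energy, in the gas phase; which barrier is the lower is said only for gaps over 1.0 kcal/mol.

The 1-cyanoethyl member's barrier stands at 16.1 kcal/mol and the 2-pentyl member's at 18.1 kcal/mol at B3LYP-D3(BJ)/def2-SVP: the two lie 2.0 kcal/mol apart, and the 1-cyanoethyl member has the lower barrier.

At B3LYP-D3(BJ)/def2-TZVP one finds a barrier of 19.4 kcal/mol for the 1-cyanoethyl member and of 20.3 kcal/mol for the 2-pentyl member: the two lie 0.9 kcal/mol apart, too close to call.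

The barriers move by +3.3 kcal/mol for the 1-cyanoethyl member and by +2.2 kcal/mol for the 2-pentyl member between B3LYP-D3(BJ)/def2-SVP and B3LYP-D3(BJ)/def2-TZVP; with its sign, as the 2-pentyl member's barrier less the 1-cyanoethyl member's, the gap reads +2.0 kcal/mol and then +0.9 kcal/mol: a move of 1.1 kcal/mol.

With 62 pairs of 64 reactions of this class counted, by size, the median move is 2.5 kcal/mol for a barrier and 0.5 kcal/mol for a gap, and eight gaps of ten move by 1.0 kcal/mol or less; of the 48 pairs whose gap is called at B3LYP-D3(BJ)/def2-SVP, the order at B3LYP-D3(BJ)/def2-TZVP is the same in 43, the reverse in none and too close to call in 5; this pair is one of those counted.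

As for a further pair of this class, carry the gap over from B3LYP-D3(BJ)/def2-SVP to B3LYP-D3(BJ)/def2-TZVP unchanged and allow 1.0 kcal/mol, which covers eight cases of ten; against a gap's 0.5 kcal/mol, a barrier's own median move is 2.5 kcal/mol: twice as much or more; none of these numbers says how accurate either level is.

With 1.1 kcal/mol, the move of this pair's gap lies beyond the allowance of 1.0 kcal/mol; the order of the two is called at B3LYP-D3(BJ)/def2-SVP and too close to call at B3LYP-D3(BJ)/def2-TZVP.

How often such an estimate holds was counted on some computed cases of the class; for further cases it may hold less often.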